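`CS[C:9](=[S:1])[O:8][C:4]1([CH3:3])CCC1`

C4 sits in a ring of four carbons and carries the methyl carbon C3 and the oxygen O8. O8 is joined to C9, and C9 bears the sulfur S1 by a double bond and also a methylsulfanyl group. H3 is one of the three hydrogens on C3. The step as drawn is `CS[C:9](=[S:1])[O:8][C:4]1([CH3:3])CCC1>>CS[C:9]([SH:1])=[O:8].C1C[C:4](=[CH2:3])C1`.

As drawn, from left to right, this step is a Chugaev elimination.

H3-S1 forms, while H3-C3 and C4-O8 break. C3-C4 rises to a double bond, O8-C9 rises to a double bond, and C9-S1 drops to a single bond. C4 keeps its ring of four carbons, S1 ends up carrying the former H3, and C9 keeps its methylsulfanyl group. The reacting atoms S1, C9, O8, C4, C3 and H3 form a ring of six atoms at the transition state.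

What would one expect from these structures alone? The forecaster reasoned that the tertiary carbon C4 would weaken C4-O8 and bring the barrier down from that of a primary or secondary case. The forecaster thought that the unactivated methyl hydrogens would pass less easily, and that the large, soft sulfur S1 would take up H3 at long distance. The forecaster concluded that C4-O8 would stretch first and that cationic character at C4 would acidify the methyl hydrogens. It reasoned that H3-C3 would then change before H3-S1. The transition state should be central, and the path should run in a single stage.

Energies are given in electronic energy at B3LYP-D3(BJ)/def2-SVP in the gas phase and a barrier is counted from the minimum at the reactant end of the path, unless something else is named. Here by bond order is meant the Wiberg bond order in the IAO basis.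

The bonds to watch are H3-S1, H3-C3 and C4-O8. 25% of the way along the stretch of the path in which the bonds change, the electronic energy at B3LYP-D3(BJ)/def2-SVP in the gas phase lies 27.1 kcal/mol above the minimum at the reactant end of the path; H3-S1 measures 2.18 Å (bond order 0.08), H3-C3 measures 1.11 Å (0.85), C4-O8 measures 1.83 Å (0.58).

Where does the transition state lie? The transition state comes at 65% of the stretch of the path in which the bonds change. The blind forecast that the transition state would be central holds: judged by how far the bond changes have come at the transition state, 47% on average (under 40% early, over 60% late), the transition state is central; the per cent of the stretch says where it lies on the way, which is another measure.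

How high is the barrier? The calculation gives a 41.5 kcal/mol barrier at ωB97M-V/def2-TZVP//B3LYP-D3(BJ)/def2-SVP in the gas phase, in electronic energy, above the minimum at the reactant end of the path. The path itself has a 34.9 kcal/mol barrier at B3LYP-D3(BJ)/def2-SVP in the gas phase, in electronic energy, above the minimum at the reactant end of the path. The blind forecast of 31.0 kcal/mol for the barrier in electronic energy above the minimum at the reactant end of the path at B3LYP-D3(BJ)/def2-SVP in the gas phase was 3.9 kcal/mol too low.

How many stages does the path run through? The blind forecast that the path would run in one stage holds: the path has a single stage.

Do the bonds change together or one after the other? Along the path H3-S1 lags behind C4-O8, and along the path H3-C3 lags behind C4-O8. C4-O8 is half changed at 39% of the stretch of the path in which the bonds change, H3-C3 is half changed at 77% of that stretch, and H3-S1 is half changed at 78% of that stretch. The blind forecast that H3-C3 would change before H3-S1 along the path does not hold: along the path H3-C3 and H3-S1 change together.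

Then H3-S1, H3-C3 and C4-O8 once more. 99% of the way along the stretch of the path in which the bonds change, the electronic energy at B3LYP-D3(BJ)/def2-SVP in the gas phase lies 24.2 kcal/mol above the minimum at the reactant end of the path; H3-S1 measures 1.37 Å (bond order 0.87), H3-C3 measures 1.87 Å (0.09), C4-O8 measures 2.50 Å (0.02).

The point at 99% of that stretch is not the path's end: its energy stands 9.4 kcal/mol above the minimum at the product end of the path. Overall the step comes to a 14.8 kcal/mol reaction energy at B3LYP-D3(BJ)/def2-SVP in the gas phase, in electronic energy, between the minima at the two ends of the path.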